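A: Start with what is drawn. The reactant `C/[N:8]=[C:9](N)\[C:1](N)=[C:6](/C)N` is a chain of four reacting atoms, N8, C9, C1 and C6. N8 carries a methyl group. C9 and C1 each carry an amino group. C6 carries a methyl group and an amino group.

B: And the product?

A: `C[N:8]1[C:6](C)(N)[C:1](N)=[C:9]1N`, a ring of four atoms. The new bond C6-N8 forms between the two ends of the chain. C1-C6 drops to a single bond, C9-C1 rises to a double bond, and C9-N8 drops to a single bond. C6 ends with four single bonds: to N8, to C1, to its methyl group and to its amino group.

B: What would one say from the structures alone?

A: The forecaster reasoned that the open chain should be stabilized by its amino groups. It thought that closing a small ring would cost conjugation, so the barrier should be high. The forecaster judged the product to be the less stable partner, so the transition state should look like the ring and lie late. The forecaster argued that the twist of the chain ends and the bond formation would go together, so the path should run in one stage.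

B: Then we need conventions for what follows.

A: For the energies, barriers are counted from the minimum at the reactant end of the path; unless something else is named they are given in electronic energy, in the gas phase, at B3LYP-D3(BJ)/def2-SVP. For the bonding, the bond orders are of Wiberg's kind, in the IAO basis and the charges are IAO charges.

B: Follow the two chain ends from the reactant side. Where do C6 and N8 stand at the opening of the stretch?

A: The calculation gives this answer for the ends: at 27% of the stretch of the path in which the bonds change the electronic energy at B3LYP-D3(BJ)/def2-SVP in the gas phase is 38.0 kcal/mol above the minimum at the reactant end of the path, with C6-N8 at 2.52 Å (bond order 0.16).

B: Where is the top?

A: By the calculation, the transition state lies at 51% of the stretch of the path in which the bonds change. On the position: the blind forecast that the transition state would be late does not hold: judged by how far the bond changes have come, the transition state is central.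

B: How high is the top?

A: The calculation gives a barrier of 44.4 kcal/mol in electronic energy above the minimum at the reactant end of the path at B3LYP-D3(BJ)/def2-SVP in the gas phase. On the same geometries the calculation gives a barrier of 46.5 kcal/mol in electronic energy above the minimum at the reactant end of the path at ωB97M-V/def2-TZVP//B3LYP-D3(BJ)/def2-SVP in the gas phase.

B: And against what was said beforehand?

A: On the height: the blind forecast of 38.0 kcal/mol for the barrier in electronic energy above the minimum at the reactant end of the path at B3LYP-D3(BJ)/def2-SVP in the gas phase came out 6.4 kcal/mol too low.

B: Beyond the top, the thing to watch is still the contact between C6 and N8. What is the ring like at the close of the stretch?

A: The calculation finds that at 99% of the stretch of the path in which the bonds change the electronic energy at B3LYP-D3(BJ)/def2-SVP in the gas phase is 31.5 kcal/mol above the minimum at the reactant end of the path, with C6-N8 at 1.61 Å (bond order 0.82).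

B: Does anything interrupt the path between those points?

A: On the shape of the path: the blind forecast that the path would run in one stage holds: the path has a single stage.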